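I start with what the forecaster could see. It had the two drawn structures, the list of bonds that change, the method and the medium. It had no energy, no length, no bond order.

I read the structures myself. The reactant is `C[C:4]1=[N:8][C:7](=O)[CH:6]=[N:3]1`, a ring of five atoms. The methyl group stands on C4, between the two nitrogens. C7 bears the carbonyl oxygen and is joined to the methine carbon C6. The product is `C[C:4](=[N+:3]=[CH-:6])[N:8]=[C:7]=O`, an open chain. C7-C6 breaks, and the ring is gone. No new bond appears in the drawing. In the product N8 and C7 belong to an isocyanate group. C6 is drawn with a negative formal charge and N3 with a positive one.

Now the reasoning toward the guesses. The forecaster reasoned that the open chain holds a dipole of high energy. It reasoned that the ring is a well-conjugated arrangement, so the product should lie above it in energy. The forecaster argued that the carbonyl oxygen would let the isocyanate end take up electron density as the bond stretches. It thought that N3 would donate toward C6 on the other side. The forecaster expected the cost to be that of a carbon-carbon single bond weakened by the neighbouring pi system. For such a rupture it expected a late transition state. The breaking bond should then be stretched beyond a normal single bond, yet should stay short of a fully separated dipole.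

I turn to the geometry. I want the breaking bond at both points. The optimised ring has C7-C6 measuring 1.54 Å at the reactant end of the path. At the saddle point I find C7-C6 measuring 2.44 Å at the transition state. On that distance, the forecast of 2.20 Å for C7-C6 was 0.24 Å too short.

How high is the climb? A convention comes before any energy: what follows is electronic energy at ωB97M-V/def2-TZVP on geometries from B3LYP-D3(BJ)/def2-SVP in the gas phase wherever nothing else is named, with each barrier counted from the minimum at the reactant end of the path. The calculation gives a barrier in electronic energy above the minimum at the reactant end of the path at ωB97M-V/def2-TZVP//B3LYP-D3(BJ)/def2-SVP in the gas phase that comes to 51.5 kcal/mol. The blind forecast of 45.0 kcal/mol for the barrier in electronic energy above the minimum at the reactant end of the path at ωB97M-V/def2-TZVP//B3LYP-D3(BJ)/def2-SVP in the gas phase was 6.5 kcal/mol too low. The other end of the path comes with a reaction energy in electronic energy between the minima at the two ends of the path at ωB97M-V/def2-TZVP//B3LYP-D3(BJ)/def2-SVP in the gas phase that comes to 37.8 kcal/mol. On the shape of the path, the path runs in one stage.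

How far along is the bonding at the top? One more convention: the bond orders are of Wiberg's kind, in the IAO basis and the charges are IAO charges, at B3LYP-D3(BJ)/def2-SVP. The saddle point shows C7-C6 with a bond order of 0.24 at the transition state. By that count, C7-C6 has made 77% of its change in bond order. The neighbours in the chain come next, with C7-N8 with a bond order of 1.62, C4-N8 with a bond order of 1.26 and C4-N3 with a bond order of 1.42. That leaves where the saddle point lies: the blind forecast that the transition state would be late holds: this is a late transition state.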